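In the reactant `C=[C:8]([CH:4]=O)/[C:6](N)=[N:7]/O` the carbon C8 carries three things: a terminal methylene group through a double bond, the formyl carbon C4, and the carbon C6. C6 in turn bears an amino group and is doubly bonded to N7, and N7 holds a hydroxyl group. In the product `C=[C:8]=[C:6](N)[N:7](O)[CH:4]=O` the formyl group sits on N7, and C8 has become the middle carbon of a cumulated pair of double bonds. Reading the two drawings against each other gives the bookkeeping of the step. C4-N7 forms and C8-C4 breaks, so the formyl group moves from carbon to nitrogen across the C6 bridge. C6-C8 rises to a double bond and C6-N7 drops to a single bond. At the saddle point the reacting atoms C4, C8, C6 and N7 form a ring of four atoms. The saddle point and the minima on both sides of it were located at B3LYP-D3(BJ)/def2-SVP, and the other levels are single points on those structures. How high does the formyl shift stand above the reactant minimum, and how does the product minimum lie relative to it? How much does either number move when the level changes? On conventions, what follows is electronic energy at B3LYP-D3(BJ)/def2-SVP in the gas phase wherever nothing else is named, with each barrier counted from the minimum at the reactant end of the path. For the climb the calculation gives a barrier of 53.0 kcal/mol in electronic energy above the minimum at the reactant end of the path at B3LYP-D3(BJ)/def2-SVP in the gas phase. For the balance between the two ends it gives a reaction energy of 24.7 kcal/mol in electronic energy between the minima at the two ends of the path at B3LYP-D3(BJ)/def2-SVP in the gas phase. The same functional with the dispersion term left out comes next, and the calculation gives a barrier of 52.7 kcal/mol in electronic energy above the minimum at the reactant end of the path at B3LYP/def2-SVP//B3LYP-D3(BJ)/def2-SVP in the gas phase. Alongside it stands a reaction energy of 24.0 kcal/mol in electronic energy between the minima at the two ends of the path at B3LYP/def2-SVP//B3LYP-D3(BJ)/def2-SVP in the gas phase. As for the correction itself, at B3LYP-D3(BJ)/def2-SVP, in electronic energy, the D3(BJ) dispersion term moves the barrier, counted from the minimum at the reactant end of the path, by 0.3 kcal/mol, which counts as about the same. The other functional, with its own basis set, yields a barrier of 55.0 kcal/mol in electronic energy above the minimum at the reactant end of the path at M06-2X/def2-TZVP//B3LYP-D3(BJ)/def2-SVP in the gas phase. The calculation also gives a reaction energy of 24.5 kcal/mol in electronic energy between the minima at the two ends of the path at M06-2X/def2-TZVP//B3LYP-D3(BJ)/def2-SVP in the gas phase. Set against the level of the geometry, going from B3LYP-D3(BJ)/def2-SVP to M06-2X/def2-TZVP//B3LYP-D3(BJ)/def2-SVP, in electronic energy in the gas phase, raises the barrier, counted from the minimum at the reactant end of the path, by 2.1 kcal/mol.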